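`C[Si](C)(C)O[CH2:4][C:7][N:9](C)C`

A dimethylamino group sits on C7, and a trimethylsilyloxy group sits on the neighbouring carbon, C4. The reaction runs as `C[Si](C)(C)O[CH2:4][C:7][N:9](C)C>>C[Si](C)(C)O/[CH:4]=[CH:7]\[N:9](C)C`.

As drawn, from left to right, this step is a 1,2-shift of hydrogen in a singlet carbene.

What is the reactant? It is one neutral open chain that runs from silicon through oxygen, C4 and C7 to N9. Silicon carries three methyl groups and the oxygen that links it to C4.

What sits at the two reacting carbons? C4 has four neighbours: that oxygen, C7, H4 and a second hydrogen that bears no label. C7 is the carbene carbon. It has two neighbours, C4 and N9, and carries no hydrogen. N9 has three neighbours: C7 and two methyl groups.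

Which hydrogen takes part? It is H4, one of the two hydrogens on C4. The unnamed hydrogen stays on C4 in the drawn product.

Which bonds change? H4-C4 breaks and H4-C7 forms, in the same step, so one bond to hydrogen is lost and one is made. C4-C7 rises to a double bond. The three methyl groups on silicon, the silicon-oxygen bond and the two methyl groups on N9 appear unchanged in the drawn product.

What is new in the product? It is a carbon-carbon double bond with two substituted ends. C4 now bears the oxygen and one hydrogen, and C7 now bears N9 and the former H4, so each of these carbons has three neighbours. As drawn, the oxygen and N9 stand cis across the double bond.

In this class one molecule passes through the saddle point; level, geometries and harmonic frequencies: B3LYP-D3(BJ)/def2-SVP; an ideal gas, 298.15 K, 1 atm; barriers count from the reactant at its lowest located minimum.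

A Gibbs free energy of activation adds to the electronic barrier the changes in zero-point energy, thermal enthalpy and, times minus the temperature, entropy.

In electronic energy 22.7 kcal/mol, in free energy 19.4 kcal/mol: this reaction's correction comes to -3.3 kcal/mol.

By itself the entropy term is -0.5 kcal/mol: on one molecule's way to the saddle point, translation and nearly all rotation stay as they were.

Over 117 counted reactions of the class: a median of -1.6 kcal/mol, -2.6 kcal/mol to -0.8 kcal/mol for four in five; here it lies under that range.

For a further reaction of the class: its electronic barrier less 1.6 kcal/mol, margin 1.0 kcal/mol: enough in at least four of five counted reactions.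

What the median correction gives here, 21.1 kcal/mol, misses the computed 19.4 kcal/mol by 1.7 kcal/mol: outside the margin.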